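Note to self, one molecule closing on itself: `Cl/[CH:4]=[CH:8]/COC/[CH:6]=[CH:7]/[CH:1]=[CH2:3]>>Cl[C@H:4]1[CH2:3][CH:1]=[CH:7][C@@H:6]2COC[C@@H:8]21`. C4 carries the chlorine. Its partner across the double bond, C8, carries a methylene group that leads through the ether oxygen and a second methylene group to C6. So C6 and C8 are tied to each other by a three-atom bridge with the oxygen in the middle of it. C6 is the substituted end of a diene: C7 sits next to it, then C1, then C3, a bare methylene end with no substituent at all. The C7-C6 double bond and the C4-C8 double bond are both drawn trans. The chain therefore holds a diene running from C3 to C6 and a separate chlorinated alkene, and the bridge keeps the two in one molecule.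

Now forward from there. The diene ends are C3 and C6, and the alkene ends are C4 and C8. C6 is linked to C8 through the bridge, so a bond between them closes a ring that contains the oxygen. C3 reaches across to C4 at the other end, which closes the carbocycle. That makes two new sigma bonds, C3-C4 and C6-C8. The product as drawn has a six-membered carbocycle sharing the C6-C8 edge with a five-membered ring that holds the oxygen. Its one remaining double bond stands between C1 and C7. The chlorine stays on C4, now a ring carbon flanked by C3 and C8, and C4, C6 and C8 are all drawn as stereocentres.

Energies are electronic, at B3LYP-D3(BJ)/def2-SVP; the barrier is counted from the minimum at the reactant end of the path; each number in a solvent rests on single points at the gas-phase geometries and is set against the gas phase; 0.5 kcal/mol or less counts as about the same. The calculation gives this ring closure a barrier of 21.0 kcal/mol in the gas phase. With the conductor-like model, acetonitrile lowers the barrier by 0.1 kcal/mol; toluene lowers it by 0.1 kcal/mol: both count as about the same as in the gas phase. With SMD, acetonitrile lowers the barrier by 0.3 kcal/mol; toluene lowers it by 0.2 kcal/mol: both count as about the same as in the gas phase. The conductor-like model and SMD lie within 0.5 kcal/mol of each other in the barrier, for each solvent. The charges are IAO charges. The labelled atoms are the diene carbons C3, C1, C7 and C6 and the alkene carbons C8 and C4: C3-C4 forms, C6-C8 forms, C1-C7 rises to a double bond, C3-C1 drops to a single bond, C7-C6 drops to a single bond and C4-C8 drops to a single bond. At the transition state the labelled atoms bear about as much charge, signs aside, as at the reactant end of the path. Take 100 steps computed alike whose labelled atoms bear about as much charge, signs aside, at the transition state: acetonitrile in the conductor-like model lowers the barrier in 51 of them, leaves it about the same in 33 and raises it in 16; this step is among the 33 with about the same barrier; in SMD acetonitrile leaves this step's barrier about the same.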